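Start at the reactant end of the path, where every bond is still as drawn on the left of the arrow. Here is the whole reaction, with labels on the reacting atoms: `COC(=O)[C:3]#[N+:8][O-:4].COc1ccc([N:6]=[C:7]=O)cc1>>COC(=O)[c:3]1[n:8][o:4][c:7](=O)[n:6]1-c1ccc(OC)cc1`. The step drawn here, read from left to right, is a 1,3-dipolar cycloaddition of a nitrile oxide to an isocyanate.

Take the nitrile oxide, `COC(=O)[C:3]#[N+:8][O-:4]`. C3 carries the ester group and is joined to N8 by a triple bond. N8 bears a positive formal charge, and O4, attached to N8, bears a negative one. Now take the isocyanate, `COc1ccc([N:6]=[C:7]=O)cc1`. N6 carries the ring with the methoxy group and is joined to C7 by a double bond, and C7 also has a double bond to oxygen.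

Next, you look at the right side of the arrow, `COC(=O)[c:3]1[n:8][o:4][c:7](=O)[n:6]1-c1ccc(OC)cc1`. A five-membered ring holds C3, N8, O4, C7 and N6. Count where its atoms come from: three belong to the nitrile oxide, namely C3, N8 and O4, and two belong to the isocyanate, namely C7 and N6. Two bonds form. C3-N6 closes one side of the ring, and O4-C7 closes the other. C3-N8, drawn triple on the left, drops to a double bond in the ring, and N6-C7 drops to a single bond. C3 keeps its ester group, N6 keeps its ring with the methoxy group, and C7 keeps its oxygen as a carbonyl group. Keep your eye on the two new bonds as you walk the path.

Along the path the bonds change in one stage. Now for the conventions you need. Here the level is B3LYP-D3(BJ)/def2-SVP in the gas phase, energies are told in electronic energy and a barrier is measured from the complex of the two partners, save where something else is named. By bond order is meant the Wiberg bond order in the IAO basis, by charge the IAO charge.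

Put your finger on the atom pairs C3 with N6 and O4 with C7: 3% of the way along the stretch of the path in which the bonds change, the electronic energy at B3LYP-D3(BJ)/def2-SVP in the gas phase lies 23.1 kcal/mol above the complex of the two partners; C3-N6 measures 2.36 Å (bond order 0.07), O4-C7 measures 2.51 Å (0.06).

Where does the transition state lie? The transition state lies at 29% of the stretch of the path in which the bonds change.

How high does it stand? You are looking at a barrier that comes to 29.6 kcal/mol above the complex of the two partners, in electronic energy at B3LYP-D3(BJ)/def2-SVP in the gas phase. Beside it stands a barrier that comes to 29.4 kcal/mol above the complex of the two partners, in electronic energy at ωB97M-V/def2-TZVP//B3LYP-D3(BJ)/def2-SVP in the gas phase.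

And how far have the two new bonds come at that point? The two forming bonds have made 22% of their change in bond order at the transition state, on average: by that measure (under 40% early, over 60% late) it is early; where it lies on the way, in per cent of the stretch, is another measure.

Now turn to C3-N6 and O4-C7 once again: 97% of the way along the stretch of the path in which the bonds change, the electronic energy at B3LYP-D3(BJ)/def2-SVP in the gas phase lies 28.0 kcal/mol below the complex of the two partners; C3-N6 measures 1.44 Å (bond order 1.08), O4-C7 measures 1.46 Å (0.92).

The point at 97% of that stretch is not the path's end: its energy stands 8.5 kcal/mol above the minimum at the product end of the path. The calculation gives a reaction energy that comes to -36.5 kcal/mol between the minima at the two ends of the path, in electronic energy at B3LYP-D3(BJ)/def2-SVP in the gas phase. B3LYP-D3(BJ)/def2-SVP puts this step's reaction energy too high: on the same geometries ωB97M-V/def2-TZVP gives -47.0 kcal/mol.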